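`C[C:5]1(C)C[C:1](N)=[N:8][C:6]1=O`

The ring of atoms to keep in view: C1, N8, C6 and C5, taken in that order, form a ring of four at the saddle point of `C[C:5]1(C)C[C:1](N)=[N:8][C:6]1=O>>C[C:5]1(C)C[C@@:1]1(N)[N:8]=[C:6]=O`. A carbon-carbon bond forms, a carbon-carbon bond breaks, a carbon-nitrogen single bond becomes a double bond and a carbon-nitrogen double bond becomes a single bond: this step and the other members of its class, steps that start from one molecule, taken from two public data sets and computed anew, share this pattern of bonds. For the class it counts which bonds change and which of them share an atom, nothing else in the molecule; no member has more than 10 non-hydrogen atoms. The reactant is one neutral molecule built on a five-membered ring: C5, a methylene carbon, C1, N8 and C6, with C6 bonded back to C5. C5 is a quaternary carbon carrying two methyl groups. The methylene carbon joins it to C1. C1 carries an amino group and is double-bonded to N8. N8 has no hydrogen and links C1 to C6. C6 is a carbonyl carbon, so the ring holds an amidine unit acylated at nitrogen. Now the changes, straight from the two drawings. C1-C5 forms, a new bond across the ring. C5-C6 breaks. C6-N8 rises to a double bond. C1-N8 drops to a single bond. The product is a cyclopropane, its new three-membered ring made of C1, C5 and the methylene carbon. C1 now bears the amino group and N8, and with four different neighbours it is a stereocentre in the drawing. N8 and C6 belong to an isocyanate group on C1, with C6 double-bonded to N8 and to oxygen. In this class one molecule passes through the saddle point; level, geometries and harmonic frequencies: B3LYP-D3(BJ)/def2-SVP; an ideal gas, 298.15 K, 1 atm; barriers count from the minimum at the reactant end of the path. To reach a free energy of activation the electronic barrier is corrected for zero-point energy, for thermal enthalpy and, through minus the temperature times its change, for entropy. The electronic barrier of this step, 70.9 kcal/mol, becomes 68.3 kcal/mol in free energy: the correction amounts to -2.6 kcal/mol. Four in five of 139 counted steps of the class show a correction from -4.0 kcal/mol to -0.6 kcal/mol, median -2.2 kcal/mol; this step's correction lies inside that range. To estimate a further step of this class, take 2.2 kcal/mol off its electronic barrier and expect to be within 1.8 kcal/mol, as for at least four in five counted steps. Here: 68.7 kcal/mol with the median correction, 68.3 kcal/mol by the calculation: 0.4 kcal/mol apart, inside the margin.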